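Look at the reaction as drawn: `Br[c:5]1[cH:6][cH:9]o[cH:7]1.CC1(C)CC(C)(C)[C:4]1=[S:1]>>CC1(C)CC(C)(C)[C:4]12[C@@H:7]1O[C@@H:9]([CH:6]=[C:5]1Br)[S:1]2`. On the left you have a five-membered ring with an oxygen in it. C7 and C9 are the two ring carbons bonded to that oxygen, and each carries a hydrogen. The bromine sits on C5, right next to C7, while C6, next to C9, carries a hydrogen. What about the partner? Its C4 is double-bonded to S1, and the two ring carbons on either side of C4 each carry two methyl groups. The step drawn here, read from left to right, is a hetero-Diels-Alder reaction of a diene with a thiocarbonyl compound. C7-C4 forms and C9-S1 forms. C4-S1, C5-C7 and C6-C9 drop to single bonds, and C5-C6 rises to a double bond.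

How high is the saddle point on the way there? And if a colleague quotes you "the barrier" of this step, which number is that? Let us fix a convention: energies are given in electronic energy at ωB97M-V/def2-TZVP//B3LYP-D3(BJ)/def2-SVP in the gas phase and a barrier is counted from the separated molecules, unless something else is named. In those terms the calculation gives a barrier of 19.0 kcal/mol above the separated molecules, in electronic energy at ωB97M-V/def2-TZVP//B3LYP-D3(BJ)/def2-SVP in the gas phase.

Now walk through the kinds of energy, one at a time, for this same saddle point. Bring in zero-point energy and you have a barrier of 20.4 kcal/mol above the separated molecules, in electronic energy with zero-point energy at ωB97M-V/def2-TZVP//B3LYP-D3(BJ)/def2-SVP in the gas phase. What is enthalpy doing here? The enthalpy of activation is the difference in enthalpy between the saddle point and the separated molecules, the heat taken up on reaching the saddle point at constant pressure. For this step the calculation has a barrier of 19.6 kcal/mol above the separated molecules, in enthalpy at ωB97M-V/def2-TZVP//B3LYP-D3(BJ)/def2-SVP in the gas phase. Free energy is the next kind, and in its harmonic form you get a barrier of 34.8 kcal/mol above the separated molecules, in free energy (harmonic, 1 atm) at ωB97M-V/def2-TZVP//B3LYP-D3(BJ)/def2-SVP in the gas phase. And the low modes? Treated after Grimme, they give a barrier of 35.0 kcal/mol above the separated molecules, in free energy (low modes after Grimme, 1 atm) at ωB97M-V/def2-TZVP//B3LYP-D3(BJ)/def2-SVP in the gas phase. Switch the standard state, and the harmonic treatment gives a barrier of 32.9 kcal/mol above the separated molecules, in free energy (harmonic, 1 M) at ωB97M-V/def2-TZVP//B3LYP-D3(BJ)/def2-SVP in the gas phase. The low-mode treatment, on that same standard state, gives a barrier of 33.1 kcal/mol above the separated molecules, in free energy (low modes after Grimme, 1 M) at ωB97M-V/def2-TZVP//B3LYP-D3(BJ)/def2-SVP in the gas phase.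

Now keep the structures and change the level. One set of structures, the saddle point and the minima on both sides as optimised at B3LYP-D3(BJ)/def2-SVP, gives a barrier in electronic energy above the separated molecules in the gas phase of 14.9 kcal/mol at B3LYP-D3(BJ)/def2-SVP, 16.1 kcal/mol at B3LYP-D3(BJ)/6-31G(d), 19.7 kcal/mol at M06-2X/def2-TZVP, 22.9 kcal/mol at ωB97X-D/def2-TZVP and 19.0 kcal/mol at ωB97M-V/def2-TZVP. How does each compare with the level that produced the geometries? Against that level, going from B3LYP-D3(BJ)/def2-SVP to B3LYP-D3(BJ)/6-31G(d)//B3LYP-D3(BJ)/def2-SVP, in electronic energy in the gas phase, raises the barrier, counted from the separated molecules, by 1.2 kcal/mol. In the same reckoning, going from B3LYP-D3(BJ)/def2-SVP to M06-2X/def2-TZVP//B3LYP-D3(BJ)/def2-SVP, in electronic energy in the gas phase, raises the barrier, counted from the separated molecules, by 4.8 kcal/mol. And in that reckoning too, going from B3LYP-D3(BJ)/def2-SVP to ωB97X-D/def2-TZVP//B3LYP-D3(BJ)/def2-SVP, in electronic energy in the gas phase, raises the barrier, counted from the separated molecules, by 8.0 kcal/mol.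

Where does the step lead? The step has a reaction energy that comes to 2.0 kcal/mol between the minima at the two ends of the path, in electronic energy at B3LYP-D3(BJ)/def2-SVP in the gas phase. The calculation also reports a reaction energy that comes to -3.0 kcal/mol between the minima at the two ends of the path, in electronic energy at ωB97M-V/def2-TZVP//B3LYP-D3(BJ)/def2-SVP in the gas phase.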